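In `C/[N:4]=[C:5](\c1ccc(-c2cccc(Cl)c2)cc1)[N:2]=[N+:1]=[N-:9]>>C[n:4]1[c:5](-c2ccc(-c3cccc(Cl)c3)cc2)[n:2][n:1][n:9]1`, the bond to be made is N4-N9, and no bond is drawn as broken. As drawn, from left to right, this step is an azide-tetrazole ring closure. On the reactant side, C5 has three neighbours: it carries a double bond to N4, a single bond to N2 and a single bond to a benzene ring. N4 bears a methyl group and has C5 as its only other neighbour. N2 begins the azide group, a run of three nitrogens, N2, N1 and N9, drawn with double bonds along it, a formal positive charge on the central atom N1 and a formal negative charge on the end atom N9. The benzene ring on C5 is para-substituted: opposite C5 it carries a second benzene ring, which has a chlorine meta to the bond between the two rings. In the reactant, N4 and N9 are the two ends of the open chain N4, C5, N2, N1, N9. The new bond N4-N9 joins those ends. The product is a neutral molecule with a five-membered ring of four nitrogens and one carbon, and it carries no formal charges. In it, N4 has three neighbours: the methyl carbon, C5 and N9. The ring carbon C5 bears the chlorinated biaryl substituent. In a drawing with localised bonds, N4-C5 and N2-N1 drop to single bonds and C5-N2 rises to a double bond. The energies are electronic, in the gas phase; one set of geometries, optimised at B3LYP-D3(BJ)/def2-SVP, serves both levels; each reaction energy is taken between the reactant and the product, each at its lowest located minimum. This step's reaction energy reads -20.8 kcal/mol at M06-2X/def2-TZVP and -23.5 kcal/mol at ωB97M-V/def2-TZVP: a shift of -2.7 kcal/mol. Among the 401 steps counted for this class, shifts run from -2.9 kcal/mol to -2.2 kcal/mol in eight cases of ten, with a median of -2.4 kcal/mol; among those counted, this step lies inside that span. For a further step in this class, the reaction energy at ωB97M-V/def2-TZVP is estimated as the one at M06-2X/def2-TZVP less 2.4 kcal/mol; the margin is 0.5 kcal/mol, that span's farthest reach from its median; what the margin covers is the shift's spread among the counted steps, not the error of either level. On this step: -20.8 kcal/mol less 2.4 kcal/mol gives -23.2 kcal/mol; the calculation at ωB97M-V/def2-TZVP has -23.5 kcal/mol; 0.3 kcal/mol apart, inside the margin.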